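The one bond to be made in `CC/[CH:4]=[C:1](\F)C(=[OH+])[CH:6]=[CH2:7]>>CC[C@H:4]1[CH2:7][CH+:6]C(O)=[C:1]1F` is C7-C4, which joins the methylene end of the vinyl group to the carbon that carries the ethyl group. Nothing is broken outright, but C7-C6 drops to a single bond and C1-C4 drops to a single bond.

As drawn, from left to right, this step is a Nazarov cyclisation.

In the reactant, C1 bears the fluorine and is tied to C4 by a double bond. C6 and C7 share the other carbon-carbon double bond, and the carbon between C1 and C6 carries the protonated oxygen, which holds the formal positive charge. The product as drawn holds a five-membered ring. C7 is joined to C6 and C4 there, so the chain of atoms from C4 through C1, the oxygen-bearing carbon and C6 back to C7 is closed. C4 keeps its ethyl group and C1 keeps its fluorine. The oxygen is now a hydroxyl group on a carbon double-bonded to C1, and the formal positive charge stands on C6.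

To follow the path from one structure to the other, energies and bond orders are needed. Throughout, energies are given in electronic energy at B3LYP-D3(BJ)/def2-SVP in the gas phase, unless something else is named, and a barrier is counted from the minimum at the reactant end of the path. For the bonds, bond orders are Wiberg bond orders in the IAO basis.

The atoms to watch are C7 and C4. At 27% of the stretch of the path in which the bonds change the electronic energy at B3LYP-D3(BJ)/def2-SVP in the gas phase is 14.7 kcal/mol above the minimum at the reactant end of the path, with C7-C4 at 2.45 Å (bond order 0.18).

Where does the transition state lie? The transition state comes at 51% of the stretch of the path in which the bonds change. Judged by how far the bond changes have come, the transition state is early.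

What do C7 and C4 look like at the transition state? At 51% of the stretch of the path in which the bonds change the electronic energy at B3LYP-D3(BJ)/def2-SVP in the gas phase is 18.5 kcal/mol above the minimum at the reactant end of the path, with C7-C4 at 2.15 Å (bond order 0.41).

How high does the path go? The climb comes to a barrier of 18.5 kcal/mol in electronic energy above the minimum at the reactant end of the path at B3LYP-D3(BJ)/def2-SVP in the gas phase. Beside it stands a barrier of 17.9 kcal/mol in electronic energy above the minimum at the reactant end of the path at ωB97M-V/def2-TZVP//B3LYP-D3(BJ)/def2-SVP in the gas phase.

Where in the stretch does the change in C7-C4 reach its midpoint? C7-C4 is half changed at 57% of the stretch of the path in which the bonds change. Along the path the bonds change in one stage.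

The atoms to read once more are C7 and C4. At 98% of the stretch of the path in which the bonds change the electronic energy at B3LYP-D3(BJ)/def2-SVP in the gas phase is 1.8 kcal/mol above the minimum at the reactant end of the path, with C7-C4 at 1.58 Å (bond order 0.93). The point at 98% of that stretch is not the path's end: its energy stands 6.2 kcal/mol above the minimum at the product end of the path. The step comes with a -4.4 kcal/mol reaction energy in electronic energy between the minima at the two ends of the path at B3LYP-D3(BJ)/def2-SVP in the gas phase.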